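Across `C[C:5](C(F)F)=[CH2:6].N#Cc1cccc([C:7](=[O:8])[O:4][OH:1])c1>>C[C@@:5]1(C(F)F)[CH2:6][O:1]1.N#Cc1cccc([C:7]([OH:8])=[O:4])c1`, the bonds to be made are C6-O1, C5-O1 and H1-O8, and the bonds to be broken are O1-H1 and O1-O4.

The step drawn here, read from left to right, is an epoxidation of an alkene by a peracid (the Prilezhaev reaction).

What are the two molecules on the reactant side? The alkene has its double bond between C5 and C6. C6 is a methylene end, and C5 carries a methyl group and a difluoromethyl group. The peracid is a benzene ring with a cyano group and, meta to it, the peracid group. In that group C7 holds O8 by a double bond and O4 by a single bond, O4 is joined to O1, and O1 carries H1.

What becomes of the alkene? O1 ends up bonded to both C5 and C6, and C6-C5 drops to a single bond. The product is an epoxide. Its ring has three members, two carbons and one oxygen. C5 is drawn there as a stereocentre, with one configuration given.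

What becomes of the peracid? It gives up O1, and H1 ends up on O8. The product is a carboxylic acid. O4-C7 rises to a double bond, and C7-O8 drops to a single bond. O4 is the carbonyl oxygen of the new acid group, and O8, carrying H1, is its hydroxyl oxygen.

Each reaction energy is the difference between the separate, relaxed molecules of the two sides: what the product side has, less what the reactant side has; energies, geometries and harmonic frequencies alike come from B3LYP-D3(BJ)/def2-SVP, gas phase; throughout this class two molecules become two others; 298.15 K, every species an ideal gas at 1 atm.

The electronic reaction energy of this step, -50.4 kcal/mol, becomes -48.4 kcal/mol in free energy: the correction amounts to +2.0 kcal/mol.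

By itself the entropy term is +0.9 kcal/mol: no molecule is gained or lost, so little free motion is traded for vibration or back; zero-point energy and thermal enthalpy make up the other +1.1 kcal/mol of the correction.

Across all classes, over 2,071 computed steps in which two molecules become two others (none larger than 23 non-hydrogen atoms), the median of the corrections is +1.9 kcal/mol and four in five fall between +0.1 kcal/mol and +3.7 kcal/mol; a step of an unknown class can go by this: add 1.9 kcal/mol to its electronic reaction energy, give or take 1.8 kcal/mol. A step run backwards has the opposite correction, though, so that estimate holds only for steps like those counted.

Counting this class alone, 503 steps give a median correction of +1.9 kcal/mol, four in five between +1.4 kcal/mol and +2.4 kcal/mol; this step's own correction lies inside that range.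

For a further step of the class: add 1.9 kcal/mol to its electronic reaction energy to obtain the one in free energy; margin 0.5 kcal/mol, that range's farthest reach from its median; what the margin covers is the correction's spread, not the error of a reaction energy.

Worked on this step, the rule by the count of molecules gives -48.5 kcal/mol; computed: -48.4 kcal/mol; 0.1 kcal/mol apart, inside the count's margin of 1.8 kcal/mol.

With the class's median instead, -50.4 kcal/mol plus 1.9 kcal/mol makes -48.5 kcal/mol, 0.1 kcal/mol away from the computed -48.4 kcal/mol, inside the class's margin of 0.5 kcal/mol; here the two rules come equally near.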